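`[H]/N=[C:6](/C)[N@@H+:7](C)[O-:1]`

C6 carries a methyl group and a nitrogen joined to it by a double bond, and that nitrogen bears one hydrogen; the third neighbour of C6 is N7, which carries a methyl group, a hydrogen and the oxygen O1: `[H]/N=[C:6](/C)[N@@H+:7](C)[O-:1]>>[H]/N=[C:6](/C)[O:1][NH:7]C`. A carbon-oxygen bond forms and a carbon-nitrogen bond breaks: this step and the other members of its class, steps that start from one molecule, taken from a public data set and computed anew, share this pattern of bonds. For the class it counts which bonds change and which of them share an atom, nothing else in the molecule; no member has more than 10 non-hydrogen atoms.

The reactant is a single open-chain molecule with six non-hydrogen atoms. N7 bears a formal positive charge; O1, bonded only to N7, bears a formal negative charge. The two charges stand on neighbouring atoms, and the molecule as a whole is neutral. C6, N7 and O1 make a chain with N7 in the middle, and O1 has no bond to C6 in the reactant. Both bonds that change end at C6: C6-O1 forms between the two ends of that chain, and N7-C6 breaks. The product, `[H]/N=[C:6](/C)[O:1][NH:7]C`, carries no formal charges. Its new bond is C6-O1: O1 now bears two neighbours, C6 and N7; C6 has O1 where N7 stood, and N7 is bonded to its methyl group, its hydrogen and O1.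

In this class one molecule passes through the saddle point; its barriers here are measured from the minimum at the reactant end of the path, at B3LYP-D3(BJ)/def2-SVP, on that level's own geometries and harmonic frequencies, the gas ideal at 1 atm, 298.15 K. A Gibbs free energy of activation adds to the electronic barrier the changes in zero-point energy, thermal enthalpy and, times minus the temperature, entropy. This step's barrier: 16.2 kcal/mol in electronic energy, 15.1 kcal/mol in free energy; the correction is -1.1 kcal/mol. Counted over 137 of the class's steps, the correction has a median of -2.3 kcal/mol; the middle four fifths reach from -3.4 kcal/mol to -0.6 kcal/mol; the step told here lies inside that range. With 2.3 kcal/mol taken off, the electronic barrier met the barrier in free energy within 1.7 kcal/mol in at least four of five counted steps; the same serves for a further step of the class. On this step the rule predicts 13.9 kcal/mol, the calculation finds 15.1 kcal/mol, 1.2 kcal/mol away, inside the margin.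

How often such an estimate holds was counted on some computed cases of the class; for further cases it may hold less often.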